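`CC(=O)[C:2]1=[C:4](C)[N:5](C)[C:1](=[O:7])[C:6]1=[O:10]>>CC(=O)[C:2](/[C:4](C)=[N:5]/C)=[C:6]=[O:10].[C-:1]#[O+:7]`

`C[C:4]1=[C:2](Br)[C:6](=O)[C:1](=[O:7])[N:5]1C>>C/[C:4]([C:2](Br)=[C:6]=O)=[N:5]\C.[C-:1]#[O+:7]`

One class holds both reactions shown: taken from left to right as drawn, either one is a loss of carbon monoxide from a pyrrole-2,3-dione to an imidoylketene.

The single change between the two structures is the group on C2: an acetyl group in the acetyl member, a bromine atom in the bromo member. On the left-hand side of each reaction stands one molecule, a five-membered ring of C2, C4, N5, C1 and C6, with a double bond between C2 and C4 and a carbonyl oxygen on each of C1 and C6. On the right-hand side stand two molecules: carbon monoxide, made of C1 and O7, and the open-chain imidoylketene. Two bonds break, N5-C1 and C1-C6, and no new pair of atoms is joined. N5-C4 rises to a double bond. C2-C6 rises to a double bond, and C6 is now the central ketene carbon. C2-C4 drops to a single bond. C1-O7, a double bond on the left-hand side, is a triple bond on the right-hand side, with formal charges on C1 and O7. The changed group stands on C2 on both sides, and C2 is itself an atom whose bonds change, through C2-C4 and C2-C6. On the left-hand side C2 is also next to C6, an end of the breaking C1-C6 bond.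

A reaction energy is, for both members, the difference between the separate, relaxed molecules of the two sides, left-hand side subtracted from right-hand side; the level B3LYP-D3(BJ)/def2-SVP and the gas phase are common to the four reaction energies; neither kind of energy has structures of its own: structures and harmonic frequencies are those of B3LYP-D3(BJ)/def2-SVP; a difference of 1.0 kcal/mol or less is too close to call; above that, the lower reaction energy is the more negative or less positive one; zero-point correction means adding, for each molecule, the energy that its harmonic vibrations keep at absolute zero.

In electronic energy the reaction energy of the acetyl member is 45.1 kcal/mol and that of the bromo member 46.4 kcal/mol, so that the acetyl member lies 1.3 kcal/mol lower.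

For the reaction energy in the zero-point-corrected energy the calculation returns 40.2 kcal/mol for the acetyl member and 41.6 kcal/mol for the bromo member, so that the acetyl member lies 1.4 kcal/mol lower.

The difference, the bromo member's reaction energy less the acetyl member's, is what a formal exchange would cost or give: the bromo member's reaction forwards together with the acetyl member's backwards.

The shifts from electronic energy to the zero-point-corrected energy are -4.9 kcal/mol (the acetyl member) and -4.8 kcal/mol (the bromo member); the difference between the two changes by 0.1 kcal/mol, from +1.3 kcal/mol to +1.4 kcal/mol.

In this class, where 202 pairs of 139 reactions are counted, by size, reaction energies shift by 4.8 kcal/mol in the median and differences change by 0.1 kcal/mol; eight in ten differences change by no more than 0.2 kcal/mol; for the 150 pairs that can be ranked in electronic energy, the ranking in the zero-point-corrected energy is the same in 149, reversed in none and too close to call in 1; this pair was itself counted.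

For one more pair from the class, no correction is applied: the difference in electronic energy is taken over in the zero-point-corrected energy, and eight times out of ten that misses by 0.2 kcal/mol or less; in 149 of the 150 ranked pairs the lower member stays the same; one reaction energy alone shifts by 4.8 kcal/mol in the median, at least double the 0.1 kcal/mol of a difference; whether the harmonic treatment is right in itself, these counts do not say.

Held against that rule, this pair's difference changes by 0.1 kcal/mol, within the rule's 0.2 kcal/mol; and the acetyl member keeps the lower reaction energy from electronic energy to the zero-point-corrected energy.

How often such an estimate holds was counted on some computed cases of the class; for further cases it may hold less often.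

B3LYP-D3(BJ)/def2-SVP puts the electronic reaction energies too high: on the same geometries ωB97M-V/def2-TZVP gives +34.0 kcal/mol for the acetyl member and +36.7 kcal/mol for the bromo member.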